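`COCC[C@:6]1([Cl:2])[N:3]=[N:9]1>>COCC[C:6][Cl:2].[N:3]#[N:9]`

`FC(F)(F)OC[C@@:6]1([Cl:2])[N:3]=[N:9]1>>FC(F)(F)OC[C:6][Cl:2].[N:3]#[N:9]`

Each of the two reactions drawn here, read from left to right, is a loss of dinitrogen from a diazirine to a carbene.

In both reactions the reacting core is the same three-membered ring of C6, N3 and N9, with a double bond between N3 and N9. C6 carries the chlorine atom Cl2 and a methylene carbon outside the ring. Two bonds break, C6-N3 and C6-N9, and no bond forms. N3-N9, drawn double in the ring, is drawn triple in the product. Cl2 and the methylene carbon stay on C6. The two members differ in the one group on that methylene carbon. In the methoxymethyl member this is the methoxymethyl group: the chain runs from C6 through two methylene carbons to an oxygen atom that ends in a methyl group. In the trifluoromethoxy member this is the trifluoromethoxy group: the chain runs from C6 through one methylene carbon to an oxygen atom bonded to a carbon with three fluorine atoms. Each group therefore stands on the atom next to C6, and none of its own bonds changes as drawn. The products of each reaction are dinitrogen, built from N3 and N9, and a carbene whose C6 has two bonds, one to Cl2 and one to the methylene carbon with its group.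

The level B3LYP-D3(BJ)/def2-SVP and the gas phase hold for every barrier here; the two barriers have one kind of zero: the reactant at its lowest located minimum; which barrier is the lower is said only for gaps over 1.0 kcal/mol; both kinds of energy are asked on one set of geometries, optimised at B3LYP-D3(BJ)/def2-SVP, with the harmonic frequencies from there; for the free energies every molecule counts as an ideal gas at 1 atm and 298.15 K. The barriers in electronic energy are 34.1 kcal/mol for the methoxymethyl member and 31.8 kcal/mol for the trifluoromethoxy member: the trifluoromethoxy member has the lower one, by 2.3 kcal/mol. For the methoxymethyl member the barrier in free energy is 31.5 kcal/mol, for the trifluoromethoxy member it is 30.1 kcal/mol; between the two lies a gap of 1.4 kcal/mol, the trifluoromethoxy member being the lower. Going from electronic energy to free energy, the barrier of the methoxymethyl member moves by -2.6 kcal/mol, that of the trifluoromethoxy member by -1.7 kcal/mol: the gap (the trifluoromethoxy member's barrier less the methoxymethyl member's) goes from -2.3 kcal/mol to -1.4 kcal/mol and so moves by 0.9 kcal/mol. Taking the counted pairs of the class together, 102 pairs of 78 reactions, a single barrier moves by a median of 2.3 kcal/mol, the gap of a pair by a median of 0.5 kcal/mol, signs left aside; eight of ten gaps keep within 1.2 kcal/mol; of the 60 pairs whose gap is called in electronic energy, the order is kept in free energy by 50, turned round by none and too close to call for 10; the count holds this pair too. Where a further pair of the class comes in, the gap in free energy is usually found within 1.2 kcal/mol of the gap in electronic energy; against a gap's 0.5 kcal/mol, a barrier's own median move is 2.3 kcal/mol: twice as much or more; the 1.2 kcal/mol comes from the spread of the gaps' moves and holds nothing of the error of the harmonic treatment. This pair's gap moves by 0.9 kcal/mol, within the 1.2 kcal/mol that eight of ten keep; and the order stands: the lower barrier is the trifluoromethoxy member's in electronic energy and in free energy.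

How often such an estimate holds was counted on some computed cases of the class; for further cases it may hold less often.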